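How far have the two breaking bonds come at the saddle point of the step `CC(C)(C)[C:8]1=[C:1](C)[CH2:2][C:7](=[O:6])[CH2:9]1>>CC(C)(C)[C:8]([C:1](C)=[CH2:2])=[CH2:9].[C-:7]#[O+:6]`, and where does that stand among the steps of its class? Two bonds have to break, C9-C7 and C2-C7, and both are ring bonds of the carbonyl carbon C7. C9-C8 rises to a double bond, C1-C2 rises to a double bond, and C8-C1 drops to a single bond. C7-O6 goes from the double bond of the ketone to the triple bond of carbon monoxide. The step drawn here, read from left to right, is a cheletropic loss of carbon monoxide from a cyclic ketone to a diene. The reactant `CC(C)(C)[C:8]1=[C:1](C)[CH2:2][C:7](=[O:6])[CH2:9]1` is a five-membered ring of C7, C2, C1, C8 and C9. C7 carries O6 as the ketone group. C2 and C9 are the methylene carbons on either side of C7, each with two hydrogens. C1 and C8 are the remaining ring atoms, joined by the ring's carbon-carbon double bond. C1 bears a methyl group and C8 bears a tert-butyl group. The ring is therefore substituted on one side differently from the other: C2 is bonded to the methyl-bearing C1, and C9 is bonded to the tert-butyl-bearing C8. C2-C7 thus has the methyl group on the atom next to C2, and C9-C7 has the tert-butyl group on the atom next to C9. The hydrocarbon product `CC(C)(C)[C:8]([C:1](C)=[CH2:2])=[CH2:9]` is an open chain of the four carbons C2, C1, C8 and C9. Its two ends are the methylene carbons C2 and C9, each now doubly bonded to its neighbour. Its two inner carbons are C1 and C8, joined by a single bond, and each keeps the group it had in the ring, the methyl group on C1 and the tert-butyl group on C8. The other product `[C-:7]#[O+:6]` holds C7 and O6 alone, with the formal negative charge on C7 and the formal positive charge on O6. One molecule thus goes to two, and the five-membered ring is gone. C7 is bonded to C2, C9 and O6 in the ketone, and to O6 alone in carbon monoxide. Energies are electronic, at B3LYP-D3(BJ)/def2-SVP in the gas phase, counted from the minimum at the reactant end of the path; how far a bond has come means the share made of its change in Wiberg bond order between the path's two ends. 58.2 kcal/mol up to the saddle point, +30.3 kcal/mol from end to end of the path. The saddle point has C9-C7 at 2.10 Å (bond order 0.41) and C2-C7 at 2.13 Å (bond order 0.40). On the mean the two breaking bonds have come 58% of their way at the saddle point; the 333 steps of its class computed alike show a median of 58%, eight of ten between 56% and 60%: this step lies inside that span. Halved at the median of their reaction energies, +28.4 kcal/mol, these steps show a median of 57% at the saddle points of the less uphill half and of 58% in the other half: within a point of each other: in this class the two halves do not part; this step is of the more uphill half. Three classes computed alike, in the order of their median reaction energies, each with that median and with the median of how far the bonds have come at its saddle points: 196 steps of the kind a retro-Diels-Alder loss of dinitrogen from the bicyclic adduct of an azine and an alkene: -35.2 kcal/mol, 39%; 66 steps of the kind a transfer of two hydrogens from formic acid to a carbonyl group, drawn as one step: -17.7 kcal/mol, 42%; this step's own class, 333 steps: +28.4 kcal/mol, 58%. Eight of ten or more of the steps of this step's class keep within 2 points of its median; allow for as much on a next step of the class. On the same geometries the more reliable ωB97M-V/def2-TZVP gives this step a reaction energy of +25.4 kcal/mol. At ωB97M-V/def2-TZVP the median reaction energy for this step's class would be about +24 kcal/mol in place of +28.4 kcal/mol.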